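`Fc1ccc([C:1]#[N+:4][CH-:10][C:5]2=[C:2]([CH3:9])CCC2)cc1>>Fc1ccc(/[CH:1]=[N:4]/[CH:10]=[C:5]2/CCC[C:2]2=[CH2:9])cc1`

`CCC[C:1]#[N+:4][CH-:10][C:5]1=[C:2]([CH3:9])CCC1>>CCC/[CH:1]=[N:4]/[CH:10]=[C:5]1/CCC[C:2]1=[CH2:9]`

One class holds both reactions shown: taken from left to right as drawn, either one is a [1,6] shift of hydrogen from a methyl group, cis to the dipole on the far carbon of the vinyl group, to the nitrile carbon of a C-vinyl nitrile ylide, giving a 2-azatriene.

The 4-fluorophenyl member and the propyl member share one reacting core: a five-membered carbocycle with a methyl group on one alkene carbon and the ylide chain on the other. On the left-hand side of each reaction, the alkene joins C5 to C2. C2 bears the methyl carbon C9, which holds H9. C5 bears C10, a carbon with one hydrogen and a formal negative charge, and C10 is bonded to N4, the formally positive nitrogen of the nitrile unit, whose carbon is C1.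

On the right-hand side stands an azatriene with no formal charges. The H9-C1 bond forms and the H9-C9 bond breaks. C9-C2 rises to a double bond, which makes C9 an exocyclic methylene end. C5-C10 rises to a double bond, and C2-C5 drops to a single bond. The carbon-nitrogen triple bond of the left-hand side is a carbon-nitrogen double bond on the right-hand side.

The one group that is changed stands on C1. In the 4-fluorophenyl member, C1 carries a benzene ring through the ring carbon opposite the fluorine; in the propyl member, it carries the end carbon of an unbranched three-carbon chain. On both sides of each reaction the group sits directly on C1, an atom whose bonds change. N4 is next to C1, and C10, C5, C2 and C9 lie further off along the chain.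

Right-hand side less left-hand side, taken between the reactant and the product, each at its lowest located minimum: that is either member's reaction energy; the same structures, optimised at B3LYP-D3(BJ)/def2-SVP, are used for both kinds of energy, and the harmonic frequencies come from that level; two reaction energies within 1.0 kcal/mol of each other are too close to call; otherwise the more negative one is named as the lower; neither the level nor the medium changes: each number is a reaction energy at B3LYP-D3(BJ)/def2-SVP in the gas phase; the zero-point-corrected energy of a molecule is its electronic energy together with what its harmonic vibrations hold at absolute zero.

In electronic energy the reaction energy of the 4-fluorophenyl member is -21.9 kcal/mol and that of the propyl member -20.0 kcal/mol: the 4-fluorophenyl member is lower in reaction energy by 1.9 kcal/mol.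

The 4-fluorophenyl member's reaction energy in the zero-point-corrected energy amounts to -21.0 kcal/mol, the propyl member's to -19.1 kcal/mol: the 4-fluorophenyl member is lower in reaction energy by 1.9 kcal/mol.

Run the propyl member's reaction forwards and the 4-fluorophenyl member's backwards, on paper: the energy of that exchange is the propyl member's reaction energy less the 4-fluorophenyl member's.

As the kind of energy changes, the 4-fluorophenyl member's reaction energy shifts by +0.9 kcal/mol, the propyl member's by +0.9 kcal/mol: the difference stays at +1.9 kcal/mol, the same to the tenth.

In this class, where 123 pairs of 113 reactions are counted, by size, reaction energies shift by 1.0 kcal/mol in the median and differences change by 0.2 kcal/mol; eight in ten differences change by no more than 0.3 kcal/mol; for the 88 pairs that can be ranked in electronic energy, the ranking in the zero-point-corrected energy is the same in 85, reversed in none and too close to call in 3; this pair was itself counted for the class.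

If a further pair from the class is to be judged, the difference in electronic energy is kept as the estimate in the zero-point-corrected energy, with 0.3 kcal/mol either way covering eight cases out of ten; in 85 of the 88 ranked pairs the lower member stays the same; a difference changes by 0.2 kcal/mol in the median, a reaction energy on its own shifts by 1.0 kcal/mol: at least twice as much; the counts compare one setting with the other and give no verdict on the harmonic treatment.

The rule holds exactly here: the difference is the same to the tenth at both settings; and the 4-fluorophenyl member keeps the lower reaction energy from electronic energy to the zero-point-corrected energy.

How often such an estimate holds was counted on some computed cases of the class; for further cases it may hold less often.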